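The reactant `C=N[CH:7]([OH:8])/[CH:3]=[CH:2]/N` carries its hydroxyl group on C7, a carbon that also bears the nitrogen of a methylene imine. C7 is joined to C3, and C3 is doubly bonded to C2, which bears an amino group. In the product `C=N/[CH:7]=[CH:3]\[CH:2](N)[OH:8]` the hydroxyl oxygen O8 stands on C2, beside the amino group, and the double bond lies between C7 and C3. The labelled reaction is `C=N[CH:7]([OH:8])/[CH:3]=[CH:2]/N>>C=N/[CH:7]=[CH:3]\[CH:2](N)[OH:8]`. One bond, C2-O8, forms. One bond, C7-O8, breaks. C2-C3 drops to a single bond, and C7-C3 rises to a double bond. No hydrogen changes its place. The reacting atoms O8, C7, C3 and C2 form a ring of four atoms at the transition state.

From the structures alone, the forecaster pictured the oxygen passing from one end of the three-carbon unit to the other while partly bonded to both ends. The forecaster reasoned that the amino nitrogen on C2 and the imine nitrogen on C7 could both take up positive charge left on the carbon chain when the oxygen departs. It reasoned that such sharing of charge would bring the barrier down from that of a chain with no nitrogen on it. The forecaster thought that the cost would remain considerable, since a carbon-oxygen single bond should be given up with weak compensation at the other end. The forecaster argued that the two nitrogens would help the departure of O8 from C7 more than its arrival at C2, so that the old bond should give way before the new one tightens. Each end carbon bears one nitrogen and one hydrogen, and to the forecaster neither side should be favoured, so that the saddle point was expected near the middle of the migration. The forecaster expected one continuous passage over one saddle, with no resting place on the way.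

Two conventions are needed for what comes next. For the energies, what follows is electronic energy at B3LYP-D3(BJ)/def2-SVP in the gas phase wherever nothing else is named, with each barrier counted from the minimum at the reactant end of the path. For the bonds, charges are IAO charges and bond orders are Wiberg bond orders in the IAO basis.

The place to look at the start of the stretch is the oxygen and its two carbon partners: at 1% of the stretch of the path in which the bonds change the electronic energy at B3LYP-D3(BJ)/def2-SVP in the gas phase is 21.6 kcal/mol above the minimum at the reactant end of the path, with C2-O8 at 2.41 Å (bond order 0.03), C7-O8 at 1.53 Å (0.88). The next thing to watch is where O8 stands between C7 and C2 at the top of the path. There, at 48% of that stretch the energy is 60.8 kcal/mol, with C2-O8 at 2.17 Å (bond order 0.31), C7-O8 at 2.18 Å (0.30). This point is the saddle itself: the transition state lies at 48% of the stretch of the path in which the bonds change.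

How high is the climb? The path's own level yields a barrier in electronic energy above the minimum at the reactant end of the path at B3LYP-D3(BJ)/def2-SVP in the gas phase that comes to 60.8 kcal/mol. A single-point energy on the same geometries gives a barrier in electronic energy above the minimum at the reactant end of the path at ωB97M-V/def2-TZVP//B3LYP-D3(BJ)/def2-SVP in the gas phase that comes to 61.8 kcal/mol. On the height, the blind forecast of 30.0 kcal/mol for the barrier in electronic energy above the minimum at the reactant end of the path at B3LYP-D3(BJ)/def2-SVP in the gas phase came out 30.8 kcal/mol too low.

Which of the two bonds to oxygen moves first? Regarding the sequence, the blind forecast that C7-O8 would change before C2-O8 along the path holds: along the path C7-O8 changes before C2-O8. The forecast that the transition state would be central holds: judged by how far the bond changes have come, the transition state is central. As to the course of the path as a whole, the forecast that the path would run in one stage holds: along the path the bonds change in one stage.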